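In `FC(F)(F)C(F)(F)[C@H:1]1[CH:7]=[CH:6][CH:8]=[CH:2]1>>FC(F)(F)C(F)(F)[C:1]1=[CH:7][CH:6]=[CH:8][CH2:2]1`, H1-C1 breaks and H1-C2 forms. Both bonds belong to the same hydrogen, H1, and C1 and C2 are direct neighbours in the drawn ring, so the hydrogen passes from one ring carbon to the next. The reactant `FC(F)(F)C(F)(F)[CH:1]1[CH:7]=[CH:6][CH:8]=[CH:2]1` is a cyclopentadiene with a five-membered carbon ring; going round it from C1, the atoms run C7, C6, C8, C2 and back to C1. C1 is the one saturated ring carbon and carries both H1 and the pentafluoroethyl group. C7, C6, C8 and C2 each bear one hydrogen, and the two double bonds as drawn are C7-C6 and C8-C2. In the product `FC(F)(F)C(F)(F)[C:1]1=[CH:7][CH:6]=[CH:8][CH2:2]1` the saturated ring carbon is C2, which carries the former H1 and its original hydrogen, while C1 keeps the pentafluoroethyl group and stands in a double bond. Four ring bonds change order in the same step: C1-C7 rises to a double bond, C6-C8 rises to a double bond, C7-C6 drops to a single bond, and C8-C2 drops to a single bond. The two double bonds thus each shift by one position round the ring, and the ring keeps its five carbons. No carbon-carbon bond forms or breaks, and the pentafluoroethyl group stays attached to C1 throughout, so reactant and product are isomers. Neither structure bears a formal charge. On each side of the arrow the ring holds two double bonds and one saturated carbon; what differs is which carbon is saturated, and with it whether the pentafluoroethyl group stands on a saturated or a doubly bonded ring atom. One saddle point connects the two structures.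

Each number in a solvent rests on single points at the gas-phase geometries, in electronic energy at B3LYP-D3(BJ)/def2-SVP, and is set against the gas phase; the barrier is counted from the minimum at the reactant end of the path; up to 0.5 kcal/mol counts as about the same. The calculation gives a barrier of 25.9 kcal/mol in the gas phase. The atom in transit along this path is H1, passing from C1 to C2. In the conductor-like model acetonitrile lowers the barrier by 0.2 kcal/mol and toluene lowers it by 0.1 kcal/mol: both count as about the same as in the gas phase. In SMD acetonitrile lowers the barrier by 0.5 kcal/mol and toluene lowers it by 0.3 kcal/mol: both count as about the same as in the gas phase. For each solvent the two continuum models, the conductor-like one and SMD, give barriers within 0.5 kcal/mol of each other. The charges are IAO charges. The named atoms are the ring carbons C1, C7, C6, C8 and C2 and the migrating hydrogen H1; at them H1-C1 breaks, H1-C2 forms, and the ring bonds C1-C7, C7-C6, C6-C8 and C8-C2 change order. Signs aside, the named atoms bear 0.19 e more charge at the transition state than at the reactant end of the path. In every 100 steps computed alike whose named atoms bear over 0.10 e more charge, signs aside, at the transition state, acetonitrile in the conductor-like model lowers the barrier in 64, raises it in 15 and leaves it about the same in 21: this step belongs to the 21 with about the same barrier; in SMD acetonitrile leaves this step's barrier about the same.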